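The forecaster reasoned that both molecules on the page would be poor in electrons, with a methylsulfonyl group on the diene and two fluorines on the aromatic ring of the aldehyde. The reaction as drawn is `CS(=O)(=O)[C:6]([CH:7]=[CH2:4])=[CH2:5].Fc1cc(F)cc([CH:8]=[O:2])c1>>CS(=O)(=O)[C:6]1=[CH:7][CH2:4][O:2][C@H:8](c2cc(F)cc(F)c2)[CH2:5]1`. As drawn, from left to right, this step is a hetero-Diels-Alder reaction of a diene with a heterodienophile. Partner A is `[CH2:4]=[CH:7][C:6](=[CH2:5])S(C)(=O)=O`, which bears C4, C5, C6 and C7, and partner B is `[O:2]=[CH:8]c1cc(F)cc(F)c1`, which bears O2 and C8.

From the drawing alone, C5 and C8 become joined and C4 and O2 become joined, so a six-membered ring containing O2 closes. C5-C8 and C4-O2 are the two bonds that form. C6-C7 rises to a double bond, while C5-C6 and C7-C4 each drop to a single bond. C8-O2 also drops to a single bond. The methylsulfonyl group stays on C6, and the difluorophenyl ring stays on C8.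

The forecaster argued that this pairing should give a frontier-orbital match of no special promise. It reasoned that an aldehyde partner of this kind would demand heat in the absence of a catalyst. The forecaster assumed that a step joining two molecules would pay an entropic price in free energy, and it concluded that both points should weigh on the barrier.

The forecaster expected the two forming bonds to be very unequal in length. It reasoned that C5-C8 should be the leading contact, with the carbonyl carbon C8 as the electrophilic end and C5 next to the sulfonyl-bearing C6. It reasoned that C4-O2 would stay long, and that the oxygen end would trail the carbon end. The forecaster expected only a modest driving force toward the product. It concluded that the transition state would sit neither very close to the reactants nor very close to the product, and that overall it would be central.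

The calculation locates an endo transition state in which the reacting atoms form a ring of six atoms, with a single imaginary frequency of 554i cm-1. The path runs in one stage. What follows is free energy (low modes after Grimme, 1 M) at ωB97M-V/def2-TZVP on geometries from B3LYP-D3(BJ)/def2-SVP in the gas phase, with each barrier counted from the separated molecules, wherever nothing else is named.

Bending the partners into that geometry has a price, and the electronic distortion energy of partner B at B3LYP-D3(BJ)/def2-SVP in the gas phase, 11.3 kcal/mol, is smaller than that of partner A, 28.4 kcal/mol. Against it stands an electronic interaction energy of -24.7 kcal/mol between the two distorted partners at the transition state at B3LYP-D3(BJ)/def2-SVP in the gas phase. The electronic profile of the step has a 14.9 kcal/mol barrier above the separated molecules, in electronic energy at B3LYP-D3(BJ)/def2-SVP in the gas phase. The free-energy profile of the step has a 36.8 kcal/mol barrier above the separated molecules, in free energy (low modes after Grimme, 1 M) at ωB97M-V/def2-TZVP//B3LYP-D3(BJ)/def2-SVP in the gas phase. The blind forecast of 30.0 kcal/mol for the barrier in free energy (low modes after Grimme, 1 M) above the separated molecules at ωB97M-V/def2-TZVP//B3LYP-D3(BJ)/def2-SVP in the gas phase was 6.8 kcal/mol too low. For the step as a whole, the two sides are separated by a -10.8 kcal/mol reaction energy between the separate, relaxed molecules of the two sides, in free energy (low modes after Grimme, 1 M) at ωB97M-V/def2-TZVP//B3LYP-D3(BJ)/def2-SVP in the gas phase. Among the frontier orbitals, the gap from the HOMO of partner B to the LUMO of partner A at B3LYP-D3(BJ)/def2-SVP, 5.7 eV, is larger than the gap from the HOMO of partner A to the LUMO of partner B at B3LYP-D3(BJ)/def2-SVP, 5.0 eV.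

The geometry of the saddle point comes next, beginning with the new carbon-carbon contact, which shows a C5-C8 distance of 2.13 Å at the transition state. The forecast of 2.10 Å for C5-C8 was 0.03 Å too short, which counts as a hit. On the oxygen side, the optimised structure has a C4-O2 distance of 1.90 Å. The forecast of 2.55 Å for C4-O2 was 0.65 Å too long. The product end of the path has a C5-C8 distance of 1.53 Å at the product end of the path and a C4-O2 distance of 1.41 Å.

The charges are IAO charges and the bond orders are of Wiberg's kind, in the IAO basis, at B3LYP-D3(BJ)/def2-SVP. The two new bonds show a C5-C8 bond order of 0.42 at the transition state and a C4-O2 bond order of 0.45. Along the diene chain the same structure has a C6-C7 bond order of 1.43, a C5-C6 bond order of 1.41 and a C7-C4 bond order of 1.38. The carbonyl shows a C8-O2 bond order of 1.40. Across the two partners, partner A has given up 0.14 e of charge at the transition state, and partner B has taken up 0.14 e of charge at the transition state. Of the stretching of the two forming bonds in the imaginary mode, C5-C8 makes up 51%.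

How far has the step come at this point? C5-C8 stands at 42% of its change in bond order at the transition state, and C4-O2 stands at 46% of its change in bond order. C4-O2 and C5-C8 are about equally far along at the transition state. On average the two forming bonds stand at 44% of their change in bond order at the transition state. The blind forecast that the transition state would be central holds: this is a central transition state.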